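How far apart do two calculations put the barrier of this step, and what do I allow for on a next step of its kind? Take the step as drawn: `C/[C:8](C[CH2:9][CH:1]=O)=[N:5]/N>>C[C:8]1([N:5](N)[CH:1]=O)C[CH2:9]1`. The class of this step gathers steps that start from one molecule, drawn from a public data set and recomputed alike, in each of which, as here, a carbon-carbon bond forms, a carbon-nitrogen bond forms, a carbon-carbon bond breaks and a carbon-nitrogen double bond becomes a single bond. The class takes in which changing bonds share an atom and leaves out all else in a structure; in size the members go up to 10 non-hydrogen atoms. Start with what surrounds the reacting atoms in the reactant. C8 is the hydrazone carbon: it bears a methyl group and the unlabelled methylene of the chain, and its double bond runs to N5, which carries an amino group. C9 is the methylene next along the chain. It is joined to C1, the aldehyde carbon, which carries one hydrogen and a double bond to oxygen. The reactant is one open chain, with the hydrazone at one end and the aldehyde at the other. In the step, C9-C8 forms and closes a three-membered carbon ring of C8, C9 and the unlabelled methylene. C9-C1 breaks, C1-N5 forms, and C8-N5 drops to a single bond. In the product, the ring carbon C8 bears the methyl group and N5, and N5 bears the amino group and C1, now a formyl carbon. At the saddle point the four reacting atoms form a ring. Both barriers are electronic energies in the gas phase, counted from the minimum at the reactant end of the path, on geometries from B3LYP-D3(BJ)/def2-SVP. From B3LYP/def2-SVP to B3LYP-D3(BJ)/def2-SVP this step's barrier goes from 74.3 kcal/mol to 73.3 kcal/mol: by -1.0 kcal/mol. Eight of ten of the 101 steps of its class computed alike show a move between -1.7 kcal/mol and 0.0 kcal/mol, with a median of -0.6 kcal/mol: this step lies inside that span. Here the allowance outweighs the class's median move, -0.6 kcal/mol; take the barrier at B3LYP/def2-SVP of a next step computed alike and add the median of its class; the barrier at B3LYP-D3(BJ)/def2-SVP should lie within 1.1 kcal/mol of that: of the steps counted, eight of ten or more bear that out. If nothing is added, this step's barrier at B3LYP/def2-SVP is 1.0 kcal/mol off the one at B3LYP-D3(BJ)/def2-SVP; the sum with the median, 73.7 kcal/mol, is 0.4 kcal/mol off, within the allowance. This step belongs to the 101 steps counted.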